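Start with the groups on the reacting atoms, as drawn in `O=[C:3]1[CH2:5][C:2]1(O)O>>O=[C:3]=[CH:5][CH:2](O)O`: two hydroxyl groups sit on C2, a carbonyl oxygen sits on C3, and two hydrogens, H5 among them, sit on C5. The bonds that change in this step: a carbon-hydrogen bond forms, a carbon-carbon bond breaks, a carbon-hydrogen bond breaks and a carbon-carbon single bond becomes a double bond; the members of its class, steps that start from one molecule, drawn from two public data sets and recomputed here, share this pattern. Membership goes by the changing bonds and by which of them share an atom, not by what else the molecule bears; the largest member has 10 non-hydrogen atoms.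

What is the reactant, then? It is a cyclopropanone, a three-membered carbon ring of C2, C3 and C5, with C3 as the carbonyl carbon and C5 as the methylene carbon. Which bonds change? The ring bond C2-C3 breaks. C5-H5 breaks and C2-H5 forms, a shift of H5 from one ring carbon to the other. C5-C3 rises to a double bond. At the saddle point the reacting atoms C2, C3, C5 and H5 form a ring of four atoms. And what do you get? You get the open chain `O=[C:3]=[CH:5][CH:2](O)O`, a ketene: C3 now bears double bonds to C5 and to its oxygen, C5 bears a single hydrogen, and C2 bears the former H5 in addition to its two hydroxyl groups.

On geometries from B3LYP-D3(BJ)/def2-SVP throughout: electronic energies in the gas phase, with barriers from the minimum at the reactant end of the path. 58.5 kcal/mol at B3LYP-D3(BJ)/def2-SVP, 57.8 kcal/mol at ωB97M-V/def2-TZVP: this step's barrier moves by -0.7 kcal/mol between the two. Over 309 steps of the class, computed alike, that change has a median of +2.7 kcal/mol; its middle eight tenths run from +0.1 kcal/mol to +5.4 kcal/mol: this step lies under the lower end of that span. An estimate for a next step of the class computed alike: its barrier at B3LYP-D3(BJ)/def2-SVP and the class's median on top, 2.7 kcal/mol either way, for the barrier at ωB97M-V/def2-TZVP; eight of ten or more of the counted steps bear that out. Taken as it is, this step's barrier at B3LYP-D3(BJ)/def2-SVP misses the one at ωB97M-V/def2-TZVP by 0.7 kcal/mol; the sum with the median, 61.2 kcal/mol, is 3.4 kcal/mol off, outside the allowance; here the barrier at B3LYP-D3(BJ)/def2-SVP taken as it is lies nearer than the sum. The 309 steps counted include this step.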